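What could the forecaster see, and what not? It had the two drawn structures, the bonds that change, and the method; it had no number from the calculation. The reactant is `[H]/N=[C:2](/C[CH:1]=[O:9])[N:7]=O` and the product is `[H]/N=[C:2]1/C[CH:1]1[O:9][N:7]=O`. Reading one against the other, C2-C1 forms and closes a three-membered carbon ring, N7-O9 forms, and C2-N7 breaks. The C1-O9 bond drops to a single bond. The nitroso group leaves carbon and ends on the former aldehyde oxygen.

The forecaster reasoned that the four reacting atoms would give a tight cyclic arrangement with poor overlap. It reasoned that a small ring carrying an exocyclic double bond would have to be built in the same step, and it expected this to add to the cost. The forecaster thought that the imine nitrogen on C2 could help that carbon attack C1, and that the nitroso group could leave carbon with some ease. It concluded that the barrier should still be a high one, of the kind it associated with thermal reorganisations that create small rings. The forecaster assumed that the product would lie above the reactant, so it expected a late transition state. It pictured C2-N7 as substantially stretched there, and it pictured N7-O9 as already fairly well developed.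

What has to be known first is the geometry at the saddle point, where the reacting atoms form a ring of four. How long is the bond to be lost at the start? The optimised reactant has a C2-N7 distance of 1.48 Å at the reactant end of the path. Next to it stands a C2-N7 distance of 2.31 Å at the transition state. On this length, the forecast of 1.95 Å for C2-N7 came out 0.36 Å too short. And the new bond to oxygen? The saddle point shows an N7-O9 distance of 1.88 Å, against an N7-O9 distance of 1.44 Å at the product end of the path. The blind forecast of 1.85 Å for N7-O9 at the transition state came out 0.03 Å too short, which counts as a hit.

Lengths alone do not say how far each bond has come, and a measure is needed: by bond order is meant the Wiberg bond order in the IAO basis, by charge the IAO charge, at B3LYP-D3(BJ)/def2-SVP. By that measure, C2-N7 has made 76% of its change in bond order at the transition state, while N7-O9 has made 47% of its change in bond order. For the ring-closing bond, C2-C1 has made 57% of its change in bond order. Over all of them, on average the three forming and breaking bonds stand at 60% of their change in bond order. Where on the path does that put the saddle point? The blind forecast that the transition state would be late does not hold: this is a central transition state.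

What remains is the height, and a height needs a convention: the level is M06-2X/def2-TZVP//B3LYP-D3(BJ)/def2-SVP in the gas phase and the energies are given in electronic energy, unless something else is named; a barrier is counted from the minimum at the reactant end of the path. How does the product end compare with the reactant end? The calculation finds a reaction energy of 36.9 kcal/mol in electronic energy between the minima at the two ends of the path at M06-2X/def2-TZVP//B3LYP-D3(BJ)/def2-SVP in the gas phase. How much does the answer depend on the functional? A second one yields a barrier of 70.2 kcal/mol in electronic energy above the minimum at the reactant end of the path at ωB97M-V/def2-TZVP//B3LYP-D3(BJ)/def2-SVP in the gas phase. The climb itself comes out as a barrier of 70.7 kcal/mol in electronic energy above the minimum at the reactant end of the path at M06-2X/def2-TZVP//B3LYP-D3(BJ)/def2-SVP in the gas phase. Regarding that height, the blind forecast of 42.0 kcal/mol for the barrier in electronic energy above the minimum at the reactant end of the path at M06-2X/def2-TZVP//B3LYP-D3(BJ)/def2-SVP in the gas phase came out 28.7 kcal/mol too low.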